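Which bonds change in this sulfonium ylide, and what stands on each side of the arrow? Start from the drawing, `CC[S@+:4]([CH2:8][CH3:6])[CH-:5]c1ccncc1>>[CH2:6]=[CH2:8].CC[S:4][CH2:5]c1ccncc1`. S4 bears a formal positive charge and three carbon groups: an unlabelled ethyl group, a second ethyl group joined through C8, and C5. C5 bears the formal negative charge, one hydrogen of its own and a pyridine ring. C8 is a methylene carbon, and its neighbour C6 is the methyl end of that ethyl group, with H6 among its three hydrogens. The pyridine ring has six atoms and is attached through the carbon opposite its nitrogen. The step drawn here, read from left to right, is an alpha',beta elimination of a free sulfonium ylide over five centres, the ylide carbon taking the beta hydrogen, giving an alkene and a sulfide. On the product side stand two neutral molecules. One is ethene, `[CH2:6]=[CH2:8]`, made of C6 and C8 with two hydrogens on each. The other is the sulfide `CC[S:4][CH2:5]c1ccncc1`, where S4 carries the unlabelled ethyl group and C5, and C5 is a methylene carbon between S4 and the ring. H6 passes from C6 to C5: H6-C5 is the new bond, and H6-C6 breaks. C8-S4 breaks as well, and C6-C8 rises to a double bond. Both formal charges are gone on the product side. By reaction energy is meant the difference between the separate, relaxed molecules of the two sides; the energies are electronic, in the gas phase; both levels are run on one set of geometries, from B3LYP-D3(BJ)/def2-SVP. From B3LYP-D3(BJ)/def2-SVP to B3LYP-D3(BJ)/def2-TZVP this step's reaction energy goes from -16.6 kcal/mol to -15.5 kcal/mol; that is a shift of +1.1 kcal/mol. In this class, with 50 steps counted, the shift has its median at +2.0 kcal/mol; +0.7 kcal/mol to +2.6 kcal/mol holds eight of ten; this step, one of those counted, lies inside that span. As to a further step of the class, its reaction energy at B3LYP-D3(BJ)/def2-SVP plus 2.0 kcal/mol stands for the one at B3LYP-D3(BJ)/def2-TZVP, give or take 1.3 kcal/mol, that span's farthest reach from its median; such a margin covers the move from one level to the other and says nothing of the error left at the second. Applied to this step, the rule turns -16.6 kcal/mol into -14.6 kcal/mol (plus 2.0 kcal/mol), against -15.5 kcal/mol at B3LYP-D3(BJ)/def2-TZVP, 0.9 kcal/mol away, inside the margin.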